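`C[C:1](C)([C:9]#[CH:6])[O:4][CH3:7]`

Let us read the drawing before we say anything else. C1 carries two methyl groups, the oxygen O4 and the alkyne carbon C9. O4 is bonded in turn to C7, the methyl carbon of the ether. C9 is triple-bonded to the terminal carbon C6, which holds one hydrogen. C7 has three hydrogens, and H7 is the one we follow.

The step on the board is `C[C:1](C)([C:9]#[CH:6])[O:4][CH3:7]>>[O:4]=[CH2:7].C[C:1](C)=[C:9]=[CH2:6]`.

Reading across the arrow, C6-H7 forms, while C7-H7 and O4-C1 break. C7-O4 rises to a double bond, and so does C1-C9, while the triple bond C9-C6 becomes a double bond. The methoxy group thus leaves as formaldehyde, and what remains is an allene with two methyl groups on one end. Followed round, C7, H7, C6, C9, C1 and O4 make a ring of six atoms at the transition state.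

What should such a fragmentation do? From the structures one would expect a single cyclic transition state, with one stage and no intermediate. The forecaster reasoned that the two methyl groups on C1 would weaken the breaking carbon-oxygen bond and would lower the barrier. It argued that those alkyl groups should also stabilize the developing allene carbon. The forecaster thought that C7 would bring no activation beyond its neighbouring oxygen. It expected the terminal carbon C6 to have to bend to receive the hydrogen. The forecaster guessed a figure for the barrier from these groups.

The forecaster reasoned that trading two sigma bonds for a carbonyl and an allene would make the reaction endothermic and would push the transition state along the path. It argued that the cyclic delocalized character should keep the geometry near the middle. The forecaster concluded that the position would be central.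

The forecaster expected the hydrogen transfer to lead. It pictured H7 between C7 and C6 while the carbon-oxygen bond would still be only stretched. It reasoned that the carbon-oxygen cleavage would come as the relaxing motion once the hydrogen had committed.

With all that on the board, we turn to the path itself, and we fix our conventions. Barriers are counted from the minimum at the reactant end of the path; unless something else is named they are given in electronic energy, in the gas phase, at B3LYP-D3(BJ)/def2-SVP. The bond orders are of Wiberg's kind, in the IAO basis.

We keep three distances in view as we walk: C6-H7, C7-H7 and O4-C1. Here is where the atoms stand at our opening point on the stretch. At 3% of the stretch of the path in which the bonds change the electronic energy at B3LYP-D3(BJ)/def2-SVP in the gas phase is 17.4 kcal/mol above the minimum at the reactant end of the path, with C6-H7 at 1.92 Å (bond order 0.05), C7-H7 at 1.10 Å (0.91), O4-C1 at 1.52 Å (0.86).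

Now we move along to the saddle point, with the ring of six atoms as the thing to look at. Where does it lie on the stretch? The transition state comes at 47% of the stretch of the path in which the bonds change. The blind forecast that the transition state would be central holds: judged by how far the bond changes have come, the transition state is central.

How high is that saddle point? The calculation finds a barrier in electronic energy above the minimum at the reactant end of the path at B3LYP-D3(BJ)/def2-SVP in the gas phase that comes to 38.5 kcal/mol. Beside it stands a barrier in electronic energy above the minimum at the reactant end of the path at ωB97M-V/def2-TZVP//B3LYP-D3(BJ)/def2-SVP in the gas phase that comes to 46.9 kcal/mol. For the height itself, the blind forecast of 47.0 kcal/mol for the barrier in electronic energy above the minimum at the reactant end of the path at B3LYP-D3(BJ)/def2-SVP in the gas phase was 8.5 kcal/mol too high.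

And do the bonds change in one sweep or one after the other? Let us put the three bonds side by side on the board. C6-H7 reaches half of its change at 50% of the stretch of the path in which the bonds change; C7-H7 reaches half of its change at 49% of that stretch; O4-C1 reaches half of its change at 46% of that stretch. The two partners of the moving hydrogen deserve a separate look. C7-H7 and C6-H7 are about equally far along at the transition state. As to the sequence, the blind forecast that C6-H7 would change before O4-C1 along the path stays open: the calculation does not settle it. The forecast that the path would run in one stage holds: the path has a single stage.

We step past the saddle point now, to the far side of the stretch, and we read the same three distances once more. At 97% of the stretch of the path in which the bonds change the electronic energy at B3LYP-D3(BJ)/def2-SVP in the gas phase is 16.0 kcal/mol above the minimum at the reactant end of the path, with C6-H7 at 1.11 Å (bond order 0.88), C7-H7 at 1.99 Å (0.05), O4-C1 at 2.27 Å (0.06). At 97% of that stretch the path is not yet at its end: the energy there lies 16.7 kcal/mol above the minimum at the product end of the path. The calculation puts the whole step at a -0.7 kcal/mol reaction energy in electronic energy between the minima at the two ends of the path at B3LYP-D3(BJ)/def2-SVP in the gas phase. B3LYP-D3(BJ)/def2-SVP puts this step's reaction energy too low: on the same geometries ωB97M-V/def2-TZVP gives +3.3 kcal/mol. In electronic energy the step is therefore uphill, not downhill.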